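Let us start with what is drawn on the board. To fix names, partner A is `COC(=O)[CH:5]=[N+:9]=[N-:2]`, which bears N2, C5 and N9, and partner B is `[CH:7]#[C:1]C(C)=O`, which bears C1 and C7. In partner A the carbon C5 bears a hydrogen and a methyl ester group and is joined to N9, which in turn is joined to the terminal nitrogen N2; as drawn, N9 has the positive formal charge and N2 the negative one. In partner B the triple bond runs from C1, which bears the acetyl group, to C7, which bears only a hydrogen. The product is a five-membered ring, so two new bonds are needed: C5-C1 forms and N2-C7 forms. That puts ester and acetyl on neighbouring ring carbons.

What would one say from the drawing alone? The forecaster reasoned that N2 is the nucleophilic end of its partner (a mistake, since in a diazo compound that end is the carbon) and that C7 is the electrophilic end of the alkyne. From that premise it reasoned that this pairing should push N2-C7 on, and that C5-C1 should trail as a link between two carbons with no such drive toward each other. The forecaster expected the carbon-carbon contact to be the longer one and the nitrogen-carbon contact the shorter one. For the height of the climb, the forecaster thought that a stabilised partner A would be offset by the acetyl group and by polarities that, on the same mistaken premise, it took to be well paired, so that the barrier should lie in the usual range of activated cases.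

Now the saddle point itself, where the reacting atoms form a ring of five atoms. The optimised structure has 2.22 Å for C5-C1 and 2.20 Å for N2-C7 at the transition state. For the carbon-carbon distance, the forecast of 2.32 Å for C5-C1 was 0.10 Å too long, which counts as a hit. The forecast of 2.02 Å for N2-C7 was 0.18 Å too short.

How far has each bond come? A word on definitions: the charges are IAO charges and the bond orders are of Wiberg's kind, in the IAO basis, at B3LYP-D3(BJ)/def2-SVP. In those terms, the bond order of C5-C1 at the transition state, 0.29, and that of N2-C7, 0.32, are about the same. Counted against the product, C5-C1 has covered 29% of the way to its product bond order at the transition state, and N2-C7 has covered 29% of the way to its product bond order. On the question of which bond has the edge, the blind forecast that N2-C7 would be further along than C5-C1 at the transition state stays open: the calculation does not settle it. As to where we stand between the two ends, this is an early transition state.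

Which way do the electrons go? We find that partner A has given up 0.10 e of charge at the transition state.

Only now do we ask how high this point lies. The convention is this: unless something else is named, an energy here is a free energy (low modes after Grimme, 1 M) at ωB97M-V/def2-TZVP on geometries from B3LYP-D3(BJ)/def2-SVP in the gas phase, and a barrier is counted from the complex of the two partners. The calculation gives a barrier in free energy (low modes after Grimme, 1 M) above the complex of the two partners at ωB97M-V/def2-TZVP//B3LYP-D3(BJ)/def2-SVP in the gas phase that comes to 23.6 kcal/mol. Against that value, the blind forecast of 16.0 kcal/mol for the barrier in free energy (low modes after Grimme, 1 M) above the complex of the two partners at ωB97M-V/def2-TZVP//B3LYP-D3(BJ)/def2-SVP in the gas phase was 7.6 kcal/mol too low. Beyond the saddle point the ring closes with a reaction energy in free energy (low modes after Grimme, 1 M) between the minima at the two ends of the path at ωB97M-V/def2-TZVP//B3LYP-D3(BJ)/def2-SVP in the gas phase that comes to -39.3 kcal/mol.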